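Read as drawn, this step carries a chlorine atom on one reacting carbon and a methyl group on its neighbour: `C/[C:5](C(=[OH+])[CH:8]=[CH2:2])=[CH:4]\Cl>>C[C:5]1=C(O)[CH+:8][CH2:2][C@@H:4]1Cl`. The step drawn here, read from left to right, is a Nazarov cyclisation.

The reactant is a cation, its formal positive charge drawn on the oxygen of a protonated carbonyl group. The carbonyl carbon carries two alkenyl arms. One arm is a vinyl group made up of C8 and C2: C8 bears one hydrogen and sits on the carbonyl carbon, while C2 is a methylene end. The other arm starts at C5, which also sits on the carbonyl carbon, bears the methyl group and is double-bonded to C4. C4 bears one hydrogen and the chlorine atom, and the drawing fixes the geometry of that double bond, with the chlorine on the same side as the methyl group. The outer carbons of the two arms are C2 and C4, and neither is bonded to the carbonyl carbon.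

In this step, C2-C4 forms. C2-C8 drops to a single bond, and C5-C4 drops to a single bond. The product has a new ring of five carbons, closed by C2-C4. Its oxygen is a neutral hydroxyl group on the former carbonyl carbon, and a carbon-carbon double bond joins that carbon to C5. The formal positive charge stands on C8, C2 is a ring methylene, and C4 is a stereocentre bearing the chlorine atom and one hydrogen.

Electronic energies in the gas phase, barriers from the reactant at its lowest located minimum; both levels on geometries from B3LYP-D3(BJ)/def2-SVP. This step's barrier reads 19.7 kcal/mol at B3LYP/def2-SVP and 18.3 kcal/mol at B3LYP-D3(BJ)/def2-SVP, a move by -1.4 kcal/mol. The 133 steps of its class computed alike show -1.4 kcal/mol in the median for that change, eight of ten between -2.2 kcal/mol and -0.6 kcal/mol: this step lies inside that span. Add the class's median to a barrier at B3LYP/def2-SVP: in eight of ten or more of these steps the sum lay within 0.8 kcal/mol of the barrier at B3LYP-D3(BJ)/def2-SVP; on a next step of the class allow for as much. For this step too the sum came within the allowance: 18.3 kcal/mol, 0.0 kcal/mol from its barrier at B3LYP-D3(BJ)/def2-SVP; without the median added the miss is 1.4 kcal/mol; this step is itself among the 133 steps counted.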